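At the reactant end of the path, before any bond has started to change, two separate molecules stand side by side. The change as drawn is `[CH:8]#[N+:6][NH-:7].CC(=O)O[C:2]1=[CH:3]CCC1>>CC(=O)O[C@:2]12CCC[C@H:3]1[CH:8]=[N:6][NH:7]2`. As drawn, from left to right, this step is a 1,3-dipolar cycloaddition of a nitrile imine to an alkene.

The first molecule, `[CH:8]#[N+:6][NH-:7]`, is a chain of three heavy atoms, with C8, N6 and N7 in a row. C8 carries one hydrogen and is joined to N6 by a triple bond. N6 bears the formal positive charge, and N7 bears the formal negative charge and one hydrogen. Each end of the chain has hydrogen as its only substituent. The second molecule, `CC(=O)O[C:2]1=[CH:3]CCC1`, is a cyclopentene ring of five carbons, with its double bond between C2 and C3. C2 carries an acetoxy group, attached through the ester oxygen, and its other neighbour in the ring is a methylene. C3 carries one hydrogen and likewise has a ring methylene as a neighbour. The two alkene carbons therefore differ: C2 has oxygen as a substituent and no hydrogen, whereas C3 has a hydrogen and no oxygen.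

The labels across the arrow give the pairing of the ends. C8 meets C3, and N7 meets C2. Two bonds form: C8-C3 forms at one end of the chain, and N7-C2 forms at the other. C8-N6 drops to a double bond, and C3-C2 drops to a single bond. The formal charges on N6 and N7 are gone in the drawn product, `CC(=O)O[C@:2]12CCC[C@H:3]1[CH:8]=[N:6][NH:7]2`. There, C2, C3, C8, N6 and N7 make up a five-membered ring, which shares C2 and C3 with the carbocycle. C2 now bears the acetoxy oxygen, N7, C3 and a ring methylene, so one carbon carries both oxygen and nitrogen. C3 bears its hydrogen, C8, C2 and a ring methylene. C8 keeps its hydrogen and N7 keeps its own. C2 and C3 are both stereocentres as drawn.

A bond's progress is the share made of its change in Wiberg bond order from end to end of the path; the energies, electronic, in the gas phase, at B3LYP-D3(BJ)/def2-SVP, count from the complex of the two partners. This step's barrier is 10.8 kcal/mol and its reaction energy -58.7 kcal/mol. The saddle point in numbers: C8-C3 2.20 Å (bond order 0.29) and N7-C2 2.57 Å (bond order 0.15). The 273 steps of its class, computed alike, have a median of 23% for how far the two forming bonds have come at the saddle point, and eight of ten lie between 19% and 26%; here it is 22% on the mean: this step lies inside that span. These steps split at their median reaction energy, -56.0 kcal/mol: the more downhill half has its saddle points at a median of 22%, the other half at 25%: in this class the bonds have come less far at the saddle points of the more downhill steps; this step is of the more downhill half. Beside two other classes computed alike, from the most downhill on, each with its median reaction energy and the median of how far the bonds have come at its saddle points: this step's class, 273 steps: -56.0 kcal/mol, 23%; a loss of carbon dioxide from a beta-lactone ([2+2] cycloreversion to an alkene), 142 steps: -14.7 kcal/mol, 59%; a [1,5]-sigmatropic shift of a silyl group around a cyclopentadiene ring, 152 steps: +1.4 kcal/mol, 51%. Eight of ten or more of the steps of this step's class keep within 4 points of its median; allow for as much on a next step of the class; less far the more downhill that next step is.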